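From `C[CH:3]=[C:5]=O.FC(F)(F)[CH:1]=[O:8]>>C[C@H:3]1[C:5](=O)[O:8][C@H:1]1C(F)(F)F`: C3-C1 forms, C5-O8 forms, C3-C5 drops to a single bond, C1-O8 drops to a single bond. That makes two new bonds and nothing lost outright, since each of the two old double bonds survives as a single bond. The step drawn here, read from left to right, is a [2+2] cycloaddition of a ketene with a carbonyl compound to a beta-lactone.

Now the atoms one at a time, for my own bookkeeping. The ketene `C[CH:3]=[C:5]=O` is a short chain: C3 is doubly bonded to C5, and C5 is doubly bonded to an oxygen that stays off the list of changing bonds. C3 carries a methyl group and one hydrogen. C5 carries no substituent at all, just its two double bonds. The aldehyde `[O:8]=[CH:1]C(F)(F)F` brings C1 doubly bonded to O8. C1 carries the trifluoromethyl group and one hydrogen, and O8 has no other neighbour. All of these structures are drawn neutral, with no formal charge anywhere.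

The pairing to keep straight: the methyl-bearing end of the ketene, C3, goes to the aldehyde carbon C1, and the ketene's central carbon, C5, goes to O8. One new link is carbon to carbon, the other carbon to oxygen. Each molecule gives two neighbouring atoms: C3 and C5 from the ketene, C1 and O8 from the aldehyde.

The product `C[C@H:3]1[C:5](=O)[O:8][C@H:1]1C(F)(F)F` is a four-membered ring. Walking round it: C3 to C5, C5 to O8, O8 to C1, C1 back to C3. C5 keeps its doubly bonded oxygen, which now stands outside the ring, and O8 is the ring oxygen, so C5, its outer oxygen and O8 make up an ester group inside the ring. C3 still has its methyl group and hydrogen, and C1 still has its trifluoromethyl group and hydrogen. The methyl group and the trifluoromethyl group therefore stand on neighbouring ring atoms, linked through C3-C1. Both C3 and C1 are drawn as stereocentres in the product.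

How far a bond has come means the share that it has made of its change in Wiberg bond order between the path's two ends; energies are electronic, at B3LYP-D3(BJ)/def2-SVP, in the gas phase, counted from the complex of the two partners. 20.5 kcal/mol is the barrier, -35.3 kcal/mol the reaction energy. At the saddle point C3-C1 measures 1.99 Å (bond order 0.44) and C5-O8 measures 2.17 Å (bond order 0.20). At the saddle point the two forming bonds have come 32% of their way on the mean; its class, 342 steps computed alike, has a median of 34%, with eight of ten from 29% to 41%: this step lies inside that span. Up to a reaction energy of -30.7 kcal/mol, their median, these steps make up the more downhill half, with saddle points at a median of 32%; the other half at 36%: 4 points apart, the more downhill half the less far along, but step by step the tie is weak (a correlation of +0.33 between reaction energy and progress; under +0.50): in this class the two halves do not part clearly; this step is of the more downhill half. Three classes, computed alike and ordered by their median reaction energies, each with that median and, behind it, the median of how far the bonds have come at its saddle points: a 1,3-dipolar cycloaddition of a nitrile ylide to an alkene, 166 steps: -61.9 kcal/mol, 23%; this step's class, 342 steps: -30.7 kcal/mol, 34%; a [1,5]-sigmatropic hydrogen shift, 508 steps: -3.4 kcal/mol, 49%. A next step of this step's class has 7 points to allow for around the class's median: eight of ten or more of its steps keep within that. At the more reliable ωB97M-V/def2-TZVP the median reaction energy for the 1,3-dipolar cycloaddition of a nitrile ylide to an alkene would be about -70 kcal/mol in place of -61.9 kcal/mol.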